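The forecaster thought at once of the two hydrogens beside the ring double bond. The step as drawn is `C[C:6]1=[C:4](c2cccc(C#N)c2)[CH2:7]C[CH2:1]1>>C[C:6]1=[CH:1]C[CH:7]=[C:4]1c1cccc(C#N)c1.[H][H]`. As drawn, from left to right, this step is a loss of dihydrogen from a five-membered ring (a 1,4-elimination across the ring). Reading the drawing from left to right, the ring has five atoms: C1, C6, C4, C7 and one unlabelled methylene carbon between C1 and C7. A methyl group stands on C6, and an aryl ring with a cyano group stands on C4. H1 sits on C1 and H7 sits on C7, and each of these two carbons keeps one other hydrogen. H7-C7 breaks, C1-H1 breaks and H7-H1 forms. C4-C6 drops to a single bond, C7-C4 rises to a double bond, and C6-C1 rises to a double bond. The methylene carbon stays as it is.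

The forecaster reasoned that the two hydrogens would have to come close in a tight cyclic array. Both carbon-hydrogen bonds should be stretched while that happened. The forecaster argued that a five-membered ring would force the geometry and keep the hydrogens somewhat apart. The forecaster judged that two carbon-hydrogen bonds would be traded for one hydrogen-hydrogen bond and a weaker pi bond. The conjugation gained in the diene should repay only part of that, and the step should end strongly uphill. The barrier was expected to stand clear above the energy of the reaction itself. The forecaster inferred that an uphill step of this kind should have a transition state that looks like the products. The breaking bonds should be well stretched at that point, and the forming bond should already be close to its final length. That would make this a late transition state.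

Start with the cost of the step, where energies are given in electronic energy at PBE0-D3(BJ)/def2-TZVP//B3LYP-D3(BJ)/def2-SVP in the gas phase and a barrier is counted from the reactant at its lowest located minimum, unless something else is named. Between the two sides, the calculation sets a 35.5 kcal/mol reaction energy between the separate, relaxed molecules of the two sides, in electronic energy at PBE0-D3(BJ)/def2-TZVP//B3LYP-D3(BJ)/def2-SVP in the gas phase. How much does the surrounding medium matter for the climb? The barrier, counted from the reactant at its lowest located minimum, moves by 0.3 kcal/mol on the way from the gas phase into the SMD (solvation model based on density) continuum model of acetonitrile, at B3LYP-D3(BJ)/def2-SVP, in electronic energy: the two values count as about the same. For the other solvent, the barrier, counted from the reactant at its lowest located minimum, moves by 0.1 kcal/mol on the way from the gas phase into the SMD (solvation model based on density) continuum model of toluene, at B3LYP-D3(BJ)/def2-SVP, in electronic energy: the two values count as about the same. Next comes the height of the saddle point itself. The barrier in electronic energy above the reactant at its lowest located minimum in the gas phase, always with the saddle point and the minima on both sides as optimised at B3LYP-D3(BJ)/def2-SVP, comes to 61.2 kcal/mol at B3LYP-D3(BJ)/def2-SVP, 66.1 kcal/mol at B3LYP/6-31G(d), 66.0 kcal/mol at M06-2X/def2-TZVP, 66.7 kcal/mol at ωB97X-D/def2-TZVP and 61.4 kcal/mol at PBE0-D3(BJ)/def2-TZVP. The blind forecast of 65.0 kcal/mol for the barrier in electronic energy above the reactant at its lowest located minimum at PBE0-D3(BJ)/def2-TZVP//B3LYP-D3(BJ)/def2-SVP in the gas phase turned out 3.6 kcal/mol too high.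

Now for the atoms at the saddle point, beginning with the two hydrogens. The path ends with an H7-H1 distance of 0.76 Å at the product end of the path, and the optimised saddle point has an H7-H1 distance of 0.99 Å at the transition state. The forecast of 0.95 Å for H7-H1 turned out 0.04 Å too short, which counts as a hit.

On the carbon side, the path begins with a C1-H1 distance of 1.11 Å at the reactant end of the path, and the saddle point has a C1-H1 distance of 1.59 Å at the transition state. The forecast of 1.50 Å for C1-H1 turned out 0.09 Å too short, which counts as a hit. The partner bond on the other side of the ring deserves a look as well. H7-C7 at the transition state, 1.57 Å, and C1-H1, 1.59 Å, are about the same.

What does the route between the two ends look like? The path runs in one stage, and along the path C1-H1 and H7-C7 change together. For the electronic side of the picture, charges are IAO charges and bond orders are Wiberg bond orders in the IAO basis, at B3LYP-D3(BJ)/def2-SVP. Around the ring, the saddle point has C7-C4 with a bond order of 1.34 at the transition state, C6-C1 with a bond order of 1.38 and C4-C6 with a bond order of 1.40. The departing hydrogen on C7 starts with a charge of 0.12 e on H7 at the reactant end of the path and comes to a charge of 0.01 e on H7 at the transition state. The carbon it leaves starts with a charge of -0.24 e on C7 at the reactant end of the path and comes to a charge of -0.16 e on C7 at the transition state.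

The last question is how far each of the three bonds has travelled at the saddle point. H7-H1 stands at 49% of its change in bond order. On the carbon side, H7-C7 stands at 58% of its change in bond order, and C1-H1 stands at 59% of its change in bond order. At the transition state, C1-H1 and H7-C7 are about equally far along. On average the three forming and breaking bonds stand at 55% of their change in bond order at the transition state. The blind forecast that the transition state would be late does not hold: this is a central transition state.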